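Look at the reaction as drawn, and read off what sits at the reacting atoms: `O=c1o[cH:3][cH:2][cH:8][cH:9]1.N#Cc1cccc([CH:6]=[CH2:1])c1>>N#Cc1cccc([C@H:6]2[C@H:3]3OC(=O)[C@H:9]([CH:8]=[CH:2]3)[CH2:1]2)c1`. On the left stands `O=c1[cH:9][cH:8][cH:2][cH:3]o1`, a six-membered ring of five carbons and one oxygen. What sits beside C3? The ring oxygen is bonded directly to C3, and C3 carries one hydrogen. What sits beside C9? The ring carbonyl carbon is bonded directly to C9, and C9 carries one hydrogen too. That carbonyl carbon and the ring oxygen are bonded to each other, so the ester group of the ring links C3 to C9 on one side. On the other side run C2 and C8, each with one hydrogen. The other reactant is `[CH2:1]=[CH:6]c1cccc(C#N)c1`. C1 is a methylene end, bonded to C6 and to two hydrogens. C6 bears one hydrogen and a benzene ring, and that ring carries a cyano group, with one ring carbon between the carbon that bears C6 and the carbon that bears the cyano group. As drawn, from left to right, this step is a Diels-Alder reaction of a 2-pyrone with an alkene.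

What changes, then? Two bonds form. C9-C1 joins the carbon beside the ring carbonyl to the methylene end, and C3-C6 joins the carbon beside the ring oxygen to the carbon that bears the benzene ring. The drawing shows no bond breaking outright; the rest is a shift of double bonds. Write the pyrone with double bonds at C2-C3 and C9-C8. C2-C3 drops to a single bond, and so does C9-C8, while C8-C2 rises to a double bond. In the alkene, C1-C6 drops to a single bond.

What do you have on the right of the arrow? C3 and C9 are now bridgeheads, joined by three bridges of two atoms each: C2 and C8 with their double bond, C6 and C1, and the ring oxygen with the carbonyl carbon. The ester group is now one of those bridges. C6 still bears the benzene ring with its cyano group, and C1 is now a methylene group between C6 and C9.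

How far a bond has come means the share that it has made of its change in Wiberg bond order between the path's two ends; energies are electronic, at B3LYP-D3(BJ)/def2-SVP, in the gas phase, counted from the complex of the two partners. 23.1 kcal/mol is the barrier, -15.1 kcal/mol the reaction energy. The saddle point in numbers: C9-C1 2.13 Å (bond order 0.44) and C3-C6 2.25 Å (bond order 0.36). On the mean the two forming bonds have come 41% of their way at the saddle point; the 181 steps of its class computed alike show a median of 40%, eight of ten between 37% and 43%: this step lies inside that span. Halved at the median of their reaction energies, -14.4 kcal/mol, these steps show a median of 40% at the saddle points of the more downhill half and of 41% in the other half: within a point of each other: in this class the two halves do not part; this step is of the more downhill half. Its class beside two others computed alike, in the order of their median reaction energies; each gives that median and the median of how far the bonds have come at the saddle points: a [4+2] cycloaddition of an alpha-oxoketene with an alkyne to a 4H-pyran-4-one, 292 steps: -58.4 kcal/mol, 24%; this step's class, 181 steps: -14.4 kcal/mol, 40%; a loss of carbon monoxide from a pyrrole-2,3-dione to an imidoylketene, 227 steps: +38.0 kcal/mol, 74%. On a next step of this step's class allow for 3 points to either side of the class's median: eight of ten or more of its steps lie within that. This step's reaction energy is better taken from ωB97M-V/def2-TZVP, which on the same geometries gives -22.5 kcal/mol. At ωB97M-V/def2-TZVP the median reaction energy for this step's class would be about -21 kcal/mol in place of -14.4 kcal/mol. At ωB97M-V/def2-TZVP the median reaction energy for the loss of carbon monoxide from a pyrrole-2,3-dione to an imidoylketene would be about +29 kcal/mol in place of +38.0 kcal/mol.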